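`FC(F)(F)[C:1]#[N+:9][O-:6].CO/[CH:7]=[CH:4]/[N+](=O)[O-]`

Student: When the nitrile oxide adds to the nitroalkene, what happens to each bond along the way, and where is the top of the hill?

Start with the bookkeeping of bonds. Two bonds have to be made: C1-C7 forms, and O6-C4 forms. No bond is broken outright, but two multiple bonds give way. C1-N9 is drawn triple in the starting material and double in the ring, and C7-C4 drops to a single bond.

Now the structures. One partner is `FC(F)(F)[C:1]#[N+:9][O-:6]`, in which C1 carries the trifluoromethyl group, N9 bears the formal positive charge and O6 the formal negative one. The other partner is `CO/[CH:7]=[CH:4]/[N+](=O)[O-]`, an alkene whose C7 holds the methoxy group and whose C4 holds the nitro group. The product is `CO[C@H:7]1[C:1](C(F)(F)F)=[N:9][O:6][C@@H:4]1[N+](=O)[O-]`. Its ring runs through C7, C1, N9, O6 and C4, five atoms as drawn, with the methoxy group still on C7 and the nitro group still on C4.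

That leaves three things open. How high is the barrier? Where on the path does the transition state lie? And do the two new bonds close as a pair or one after the other?

Two conventions are needed to read what comes next. For energies, barriers are counted from the complex of the two partners; unless something else is named they are given in electronic energy, in the gas phase, at B3LYP-D3(BJ)/def2-SVP. For bonding, by bond order is meant the Wiberg bond order in the IAO basis, by charge the IAO charge.

Begin at the reactant end of the path and look at the two gaps that have to close, carbon to carbon and oxygen to carbon. In the calculation, at 2% of the stretch of the path in which the bonds change the electronic energy at B3LYP-D3(BJ)/def2-SVP in the gas phase is 10.7 kcal/mol above the complex of the two partners, with C1-C7 at 2.42 Å (bond order 0.07), O6-C4 at 2.64 Å (0.04).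

Next comes the summit. On its place, the transition state lies at 33% of the stretch of the path in which the bonds change. Its height comes out as a barrier of 18.7 kcal/mol in electronic energy above the complex of the two partners at B3LYP-D3(BJ)/def2-SVP in the gas phase. A second treatment on the same geometries yields a barrier of 21.3 kcal/mol in electronic energy above the complex of the two partners at ωB97M-V/def2-TZVP//B3LYP-D3(BJ)/def2-SVP in the gas phase.

Then the question of sequence. Keep your eye on the same two contacts while you walk on through the stretch, and ask which of them turns into a bond ahead of the other. The computed bond orders settle it: along the path C1-C7 changes before O6-C4.

Last, go to the product end. What to inspect there is the closed ring: the two distances you have been following, set against ordinary single bonds, and the energy relative to where you began. The computed path shows that at 100% of the stretch of the path in which the bonds change the electronic energy at B3LYP-D3(BJ)/def2-SVP in the gas phase is 24.4 kcal/mol below the complex of the two partners, with C1-C7 at 1.54 Å (bond order 0.94), O6-C4 at 1.53 Å (0.90).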